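The bonds to be made and broken carry the atom labels of the reaction `O=c1o[cH:3][cH:5][cH:8][cH:7]1.COC(=O)[C:4](Br)=[CH2:1]>>COC(=O)[C@:4]1(Br)[C@H:3]2OC(=O)[C@H:7]([CH:8]=[CH:5]2)[CH2:1]1`. The step drawn here, read from left to right, is a Diels-Alder reaction of a 2-pyrone with an alkene. The pyrone `O=c1[cH:7][cH:8][cH:5][cH:3]o1` is a six-membered ring of five carbons and one oxygen, with a lactone group in the ring. Its diene runs through C3, C5, C8 and C7, each carbon bearing one hydrogen; C3 is bonded to the ring oxygen and C7 to the carbonyl carbon. The alkene `[CH2:1]=[C:4](Br)C(=O)OC` has the double bond C1-C4, with C1 as a methylene end and C4 bearing a bromine atom and a methyl ester group. Two bonds form: C7-C1 and C3-C4. C1-C4, C5-C3 and C7-C8 each drop to a single bond, and C8-C5 rises to a double bond. The product `COC(=O)[C@@:4]1(Br)[CH2:1][C@H:7]2[CH:8]=[CH:5][C@@H:3]1OC2=O` has a new six-membered carbocycle through C3, C4, C1, C7, C8 and C5, and the lactone group now spans C3 and C7 as a bridge. C4 has become a ring carbon with four bonds to carbon or bromine, and C1 is a ring methylene group. Electronic energies in the gas phase, barriers from the separated molecules; both levels on geometries from B3LYP-D3(BJ)/def2-SVP. This step's barrier reads 12.9 kcal/mol at B3LYP-D3(BJ)/def2-SVP and 17.7 kcal/mol at B3LYP-D3(BJ)/def2-TZVP, a move by +4.8 kcal/mol. Among the 180 steps of its class computed alike the median move is +4.8 kcal/mol; between +4.0 kcal/mol and +6.1 kcal/mol lie eight of ten: this step lies inside that span. What carries over to a next step computed alike is the barrier at B3LYP-D3(BJ)/def2-SVP plus the class's median, with an allowance of 1.3 kcal/mol, as an estimate of the barrier at B3LYP-D3(BJ)/def2-TZVP: of the steps counted, eight of ten or more bear that out. Taken as it is, this step's barrier at B3LYP-D3(BJ)/def2-SVP misses the one at B3LYP-D3(BJ)/def2-TZVP by 4.8 kcal/mol; the class's median added gives a sum of 17.7 kcal/mol, 0.0 kcal/mol away: within the allowance. The 180 steps counted do not include this step.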